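Looking at `FC(F)c1cc[c:3]([O:2]/[CH:9]=[N:5]/c2ccccc2)cc1>>FC(F)c1cc[c:3]([N:5](c2ccccc2)[CH:9]=[O:2])cc1`, how high is the barrier of this step, and how far does its height depend on what surrounds the molecule?

Let us take it slowly and begin with the groups as drawn. C3 is a carbon of a benzene ring, and that ring carries a difluoromethyl group on the carbon para to C3. O2 sits on C3 and links the ring to C9. C9 bears one hydrogen and stands between O2 and N5, joined to O2 by a single bond and to N5 by a double bond. N5 carries a phenyl ring with no substituent. The left side of the arrow therefore holds a chain of four reacting atoms: C3, O2, C9, N5.

Now read the right side with the same labels. C3 stands on N5, and N5 bears three groups: the phenyl ring, the ring of C3 and C9. C9 is now a formyl carbon, with its hydrogen and a double bond to O2. O2 is bound to C9 alone, and the product is a formamide. The ring with the difluoromethyl group has therefore passed from the oxygen to the nitrogen, from one end of the chain to the other. C9 stays bonded to O2 and to N5 on both sides of the arrow. The new bond joins the two ends of the chain. One saddle point separates these two structures, and its height is the next thing to ask about.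

Each number in a solvent rests on single points at the gas-phase geometries, in electronic energy at B3LYP-D3(BJ)/def2-SVP, and is set against the gas phase; the barrier is counted from the minimum at the reactant end of the path; up to 0.5 kcal/mol counts as about the same. The calculation gives a barrier of 43.7 kcal/mol in the gas phase. The phenyl ring stays bonded to N5 in reactant and product. In acetonitrile the conductor-like model lowers the barrier by 3.3 kcal/mol and SMD lowers it by 3.7 kcal/mol. In toluene the conductor-like model lowers the barrier by 1.8 kcal/mol and SMD lowers it by 1.8 kcal/mol. The difluoromethyl group stays on its carbon on both sides of the arrow. Of the two solvents in the conductor-like model, acetonitrile gives the lower barrier, by 1.5 kcal/mol. By charge is meant the IAO charge. The labelled atoms are the ring carbon C3, the oxygen O2, the hydrogen-bearing carbon C9 and the nitrogen N5: C3-N5 forms, C3-O2 breaks, O2-C9 rises to a double bond and C9-N5 drops to a single bond. At the transition state the labelled atoms bear about as much charge, signs aside, as at the reactant end of the path. Take 100 steps computed alike whose labelled atoms bear about as much charge, signs aside, at the transition state: acetonitrile in the conductor-like model lowers the barrier in 46 of them, leaves it about the same in 36 and raises it in 18; this step is among the 46 with the lower barrier; in SMD acetonitrile lowers this step's barrier.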